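`C/[N+:9]([CH2-:1])=[CH:2]\[C:5](C)=O.CO[C:4]#[CH:8]>>CO[C:4]1=[CH:8][CH2:1][N:9](C)[C@@H:2]1[C:5](C)=O`

`C/[N+:9]([CH2-:1])=[CH:2]\[C:5](C)=O.c1cncc([C:4]#[CH:8])c1>>C[N:9]1[CH2:1][CH:8]=[C:4](c2cccnc2)[C@@H:2]1[C:5](C)=O`

The two reactions drawn here belong to one class: read from left to right, each is a 1,3-dipolar cycloaddition of an azomethine ylide to an alkyne.

The one change between the two drawings is the group on C4. In the methoxy member C4 carries a methoxy group, bonded through its oxygen; in the 3-pyridyl member it carries a pyridine ring, bonded through a ring carbon that stands one carbon away from the ring nitrogen. C4 is an alkyne carbon, and its partner C8 carries a hydrogen, so each alkyne is terminal. The other molecule is one and the same azomethine ylide in both members. Its chain runs from the methylene end C1, drawn with the negative charge, to N9, drawn with the positive charge and a methyl group, and on to C2, which is double-bonded to N9 and carries a hydrogen and an acetyl group, attached through C5. Two bonds form: C2-C4 and C1-C8. No bond breaks as drawn. C4-C8, triple in the alkyne, is a double bond in the product, and the link between N9 and C2 is a single bond there. The changed group sits directly on C4, an atom that gains a new bond, and C4 ends up bonded to the acetyl-bearing C2. Each product is a neutral five-membered ring of C2, C4, C8, C1 and N9. N9 keeps its methyl group, and C2 is a stereocentre.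

Every barrier below is an electronic energy in the gas phase; both levels are asked on one set of geometries, optimised at B3LYP-D3(BJ)/def2-SVP; gaps of 1.0 kcal/mol or less are left uncalled; for either member a barrier is the height above the separated molecules.

For the methoxy member the barrier at M06-2X/def2-TZVP is 4.5 kcal/mol, for the 3-pyridyl member it is 2.5 kcal/mol; between the two lies a gap of 2.0 kcal/mol, the 3-pyridyl member being the lower.

The methoxy member comes to a barrier of 3.5 kcal/mol at ωB97M-V/def2-TZVP, the 3-pyridyl member to one of 2.3 kcal/mol; the gap is 1.2 kcal/mol, and the lower barrier is the 3-pyridyl member's.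

Going from M06-2X/def2-TZVP to ωB97M-V/def2-TZVP, the barrier of the methoxy member moves by -1.0 kcal/mol, that of the 3-pyridyl member by -0.2 kcal/mol; the gap, the 3-pyridyl member's barrier less the methoxy member's, goes from -2.0 kcal/mol to -1.2 kcal/mol: a move of 0.8 kcal/mol.

Taking the counted pairs of the class together, 77 pairs of 77 reactions, a barrier's move has a median size of 0.6 kcal/mol, a gap's move one of 0.2 kcal/mol, and eight of ten gaps move by no more than 0.3 kcal/mol; 51 of the pairs have a gap that is called at M06-2X/def2-TZVP: at ωB97M-V/def2-TZVP the order is kept in 45 of these, turned round in none and too close to call in 6; this pair is among those counted.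

For a further pair of this class, carry the gap over from M06-2X/def2-TZVP to ωB97M-V/def2-TZVP unchanged and allow 0.3 kcal/mol, which covers eight cases of ten; a barrier by itself moves by 0.6 kcal/mol in the median, at least twice as far as a gap (0.2 kcal/mol); these numbers are on the change of level alone, not on how true either level is.

The gap of this pair moves by 0.8 kcal/mol, which lies beyond the 0.3 kcal/mol of eight in ten; the 3-pyridyl member has the lower barrier at M06-2X/def2-TZVP and at ωB97M-V/def2-TZVP alike: the order holds.

How often such an estimate holds was counted on some computed cases of the class; for further cases it may hold less often.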